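How high is the barrier that holds this piperidine ring in its chair? The case is this molecule: `[c:7]1(c2cc(ccc2[nH]c1)NS(=O)(=O)c1c2ncccc2ccc1)[CH:5]1[CH2:4][CH2:3][N:6]([CH3:1])[CH2:2][CH2:8]1`. A quinoline carries a sulfonamide whose nitrogen joins the benzene part of an indole, and C7 of that indole is bonded to C5 of the saturated ring. No bond forms or breaks: this is a piperidine ring leaving its chair. The moving atoms are C3, C4, C5, C8, C2 and N6, and the ring closes through the bonds C5-C4, C4-C3, C3-N6, N6-C2, C2-C8 and C8-C5. The methyl group C1 hangs on N6, and the sulfonamide and quinoline lie outside the moving part. C7 on C5 is equatorial and C1 on N6 is equatorial in the starting chair. A neural network potential named OrbMol v2 produced coordinates and energies.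

The forecaster, given only the drawing and the motion, began from the ordinary passage of a cyclohexane-like ring from chair to twist-boat, a cost paid mainly in torsional strain as several ring bonds were forced towards eclipsing near the barrier, with part of that strain and a little cross-ring crowding kept at the end. Putting N6 in place of a ring carbon was judged to soften the torsions around it a little, as that atom carries a hydrogen fewer to eclipse, even with its shorter bonds. The methyl C1 was thought to stay roughly pseudo-equatorial in the twist form, and N6 could adjust its shape to relieve strain, which would lower the barrier a little, though the methyl added some eclipsing with C2 and C3. The indole on C5 was expected to keep a roughly pseudo-equatorial place too, at a small penalty from gauche contacts with C4 and C8 and from turning its flat ring away from the piperidine hydrogens. The sulfonamide and quinoline end was set aside as a remote spectator, with no hydrogen bond to N6 gained along the way. The forecaster therefore settled on a barrier near that of the parent ring and an end form somewhat raised by the substituents.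

The potential imitates ωB97M-V/def2-TZVPD. The two minima are a chair and a twist-boat. The ring's puckering amplitude moves from 0.58 Å through 0.60 Å at the transition state to 0.78 Å. The total of the bond angles around N6 goes from about 335° in the chair to 336° at the saddle and to about 335° in the twist-boat. The zero is the starting form, in gas-phase electronic energy. The path from the chair passes through a saddle point 12.8 kcal/mol above the start. The path started from one initial conformer. For the barrier the guess was 10.8 kcal/mol, 2.0 kcal/mol too low. The second minimum sits 8.0 kcal/mol above the first. The guess of 6.0 kcal/mol for the end minus the start was 2.0 kcal/mol too low. The twist-boat is held by a return barrier of 4.8 kcal/mol. This is the first leg of a ring inversion; the way on to the other chair was not computed.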